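Which bonds have to be made and broken, label by label, in `C[C:3]#[N+:5][CH-:1][C:8](OC(F)(F)F)=[CH2:6]>>C[C:3]1=[N:5][CH:1]=[C:8](OC(F)(F)F)[CH2:6]1`? The step drawn here, read from left to right, is a 1,5-electrocyclisation of a C-vinyl nitrile ylide.

Take the reactant along its chain and you see what there is to work with. At one end stands C3, which bears a methyl group and is drawn with a triple bond to N5. N5 carries a formal positive charge and is joined to C1, a carbon with one hydrogen and a formal negative charge. C1 is joined to C8. C8 bears a trifluoromethoxy group through its oxygen and is drawn with a double bond to C6, the methylene end of the chain. So you have an open chain of five heavy atoms, running C3, N5, C1, C8, C6.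

What has to be made? One bond: C3-C6 forms, and it joins the two ends of that chain. What has to be broken? No bond is lost outright; what remains are changes of bond order. C1-C8 rises to a double bond. C8-C6 drops to a single bond. C3-N5, a triple bond in the reactant, is a double bond in the product.

And what is new in the product? It has a five-membered ring of four carbons and one nitrogen, and it carries no formal charge. C3 now bears its methyl group beside the double bond to N5, C6 is a ring methylene with its two hydrogens, and C8 keeps the trifluoromethoxy group on the ring double bond to C1.

Counted from the reactant at its lowest located minimum: electronic energies, gas phase, geometries from B3LYP-D3(BJ)/def2-SVP throughout. 14.2 kcal/mol at M06-2X/def2-TZVP, 11.0 kcal/mol at ωB97M-V/def2-TZVP: this step's barrier moves by -3.2 kcal/mol between the two. Of its class 66 steps are computed alike: for them that move has a median of -2.8 kcal/mol, and eight of ten lie between -3.2 kcal/mol and -2.6 kcal/mol: this step lies at the lower edge of that span. What to allow for on a next step of this class computed alike: 0.4 kcal/mol around the barrier at M06-2X/def2-TZVP with the class's median added, as in eight of ten or more of these steps. For this step the sum is 11.4 kcal/mol and the barrier at ωB97M-V/def2-TZVP 11.0 kcal/mol: 0.4 kcal/mol apart, within the allowance; without the median added the miss is 3.2 kcal/mol; this step is itself among the 66 steps counted.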